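`COC(=O)[C@@H]1[C@@H]([N+](=O)[O-])[C@@H:2]2[N:1]=[N:9][C@H:4]1[CH:6]=[N:8]2`

Which bonds have to be made and broken in this step?

Start with C4-N9 and N1-C2, the two bonds to look for in the reaction `COC(=O)[C@@H]1[C@@H]([N+](=O)[O-])[C@@H:2]2[N:1]=[N:9][C@H:4]1[CH:6]=[N:8]2>>COC(=O)[C@@H]1[C@@H]([N+](=O)[O-])[CH:2]=[N:8][CH:6]=[CH:4]1.[N:9]#[N:1]`.

The step drawn here, read from left to right, is a retro-Diels-Alder loss of dinitrogen from the bicyclic adduct of an azine and an alkene.

C4-N9 breaks and N1-C2 breaks. No new bond joins atoms that were unbonded in the reactant; what is new on the product side lies in the bond orders between atoms already joined.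

The reactant is bicyclic, with three bridges of two atoms each. C2 and C4 are its bridgeheads, and each bears one hydrogen. One bridge is the nitrogen pair N1 and N9, joined by a double bond. Another bridge is C6 and N8, also joined by a double bond, with C6 bonded to C4, N8 bonded to C2, and one hydrogen on C6. The third bridge is a pair of saturated ring carbons, each bearing one hydrogen: the one bonded to C4 bears the methyl ester group, and the one bonded to C2 bears the nitro group.

There are two products. One is dinitrogen, `[N:9]#[N:1]`, made of N9 and N1, and N9-N1 rises to a triple bond. The other product, `COC(=O)[C@H]1[CH:4]=[CH:6][N:8]=[CH:2][C@@H]1[N+](=O)[O-]`, is a six-membered ring of five carbon atoms and one nitrogen atom. In that ring, C4-C6 rises to a double bond, C2-N8 rises to a double bond, and N8-C6 drops to a single bond. C2 and C4, stereocentres in the reactant, are each part of a double bond in the ring product, with one hydrogen apiece.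

The geometries come from B3LYP-D3(BJ)/def2-SVP and stay the same at both levels; electronic energies in the gas phase are used throughout; reaction energies are differences between the separate, relaxed molecules of the two sides. From B3LYP-D3(BJ)/def2-SVP to B3LYP-D3(BJ)/def2-TZVP this step's reaction energy goes from -31.1 kcal/mol to -36.8 kcal/mol; the shift is -5.7 kcal/mol. For this class (538 counted steps), the shift has a median of -5.9 kcal/mol, eight of ten from -6.4 kcal/mol to -5.3 kcal/mol; among those counted, this step lies inside that span. Given a further step of the class, the estimate of the reaction energy at B3LYP-D3(BJ)/def2-TZVP is the value at B3LYP-D3(BJ)/def2-SVP less 5.9 kcal/mol, usually to within 0.6 kcal/mol, that span's farthest reach from its median; it is the shift's spread that the margin measures: how near either level comes to the true value is another matter. For this step the rule yields -31.1 kcal/mol less 5.9 kcal/mol, that is -37.0 kcal/mol; the value computed at B3LYP-D3(BJ)/def2-TZVP is -36.8 kcal/mol; the difference, 0.2 kcal/mol, is inside the margin.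

How often such an estimate holds was counted on some computed cases of the class; for further cases it may hold less often.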